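The question: how high is the barrier of the step below, and how does that number move with the kind of energy, the level and the medium? In `CCC[C:3]#[C:1]C` C3 carries a propyl group and C1 carries a methyl group. In `Clc1ccc([N:5]=[N+:4]=[N-:6])cc1` N5 carries the para-chlorophenyl ring, N4 stands in the middle of the chain and N6 is the terminal nitrogen. The step as drawn is `Clc1ccc([N:5]=[N+:4]=[N-:6])cc1.CCC[C:3]#[C:1]C>>CCC[c:3]1[n:5](-c2ccc(Cl)cc2)[n:4][n:6][c:1]1C`. Two bonds form, N5-C3 and N6-C1. The product holds a five-membered ring.

The step drawn here, read from left to right, is a 1,3-dipolar cycloaddition of an azide to an alkyne.

The forecaster reasoned that the alkyl groups on both alkyne ends would bring no polarization to lower the barrier. The forecaster judged that the main cost would be bending the linear azide and the linear alkyne toward the cyclic geometry. It reasoned that the alkyne pi system would have to break in that motion. For the energy of the whole step, the forecaster reasoned that two weak pi bonds would be traded for two new sigma bonds and a triazole ring. It also reasoned that the azide would shed its high-energy cumulated arrangement.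

To put a number on the climb, the level is ωB97M-V/def2-TZVP//B3LYP-D3(BJ)/def2-SVP in the gas phase, the energies are given in electronic energy and a barrier is counted from the separated molecules, unless something else is named. The calculation gives a barrier of 20.3 kcal/mol at ωB97M-V/def2-TZVP//B3LYP-D3(BJ)/def2-SVP in the gas phase, in electronic energy, above the separated molecules. The blind forecast of 25.0 kcal/mol for the barrier in electronic energy above the separated molecules at ωB97M-V/def2-TZVP//B3LYP-D3(BJ)/def2-SVP in the gas phase came out 4.7 kcal/mol too high.

Zero-point energy enters next, giving a barrier of 21.0 kcal/mol at ωB97M-V/def2-TZVP//B3LYP-D3(BJ)/def2-SVP in the gas phase, in electronic energy with zero-point energy, above the separated molecules. The enthalpy brings a barrier of 20.7 kcal/mol at ωB97M-V/def2-TZVP//B3LYP-D3(BJ)/def2-SVP in the gas phase, in enthalpy, above the separated molecules. Free energy comes next, with a barrier of 34.2 kcal/mol at ωB97M-V/def2-TZVP//B3LYP-D3(BJ)/def2-SVP in the gas phase, in free energy (harmonic, 1 atm), above the separated molecules. Low modes treated after Grimme give a barrier of 35.0 kcal/mol at ωB97M-V/def2-TZVP//B3LYP-D3(BJ)/def2-SVP in the gas phase, in free energy (low modes after Grimme, 1 atm), above the separated molecules.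

A standard state is the reference concentration or pressure to which every species in a free energy is referred, and for dissolved molecules that reference is a fixed molar concentration. At the molar standard state the harmonic treatment gives a barrier of 32.3 kcal/mol at ωB97M-V/def2-TZVP//B3LYP-D3(BJ)/def2-SVP in the gas phase, in free energy (harmonic, 1 M), above the separated molecules. The same standard state with the Grimme treatment brings a barrier of 33.1 kcal/mol at ωB97M-V/def2-TZVP//B3LYP-D3(BJ)/def2-SVP in the gas phase, in free energy (low modes after Grimme, 1 M), above the separated molecules.

Now the level of theory. Level after level on the same structures (the saddle point and the minima on both sides, from B3LYP-D3(BJ)/def2-SVP), the barrier in electronic energy above the separated molecules in the gas phase reads 14.4 kcal/mol at B3LYP-D3(BJ)/def2-SVP, 23.6 kcal/mol at M06-2X/def2-TZVP, 19.5 kcal/mol at ωB97X-D/6-311+G(d,p) and 20.3 kcal/mol at ωB97M-V/def2-TZVP. In the form of a shift, set against B3LYP-D3(BJ)/def2-SVP, M06-2X/def2-TZVP//B3LYP-D3(BJ)/def2-SVP raises the barrier, counted from the separated molecules, by 9.2 kcal/mol; both barriers are in electronic energy in the gas phase. Likewise, set against B3LYP-D3(BJ)/def2-SVP, ωB97X-D/6-311+G(d,p)//B3LYP-D3(BJ)/def2-SVP raises the barrier, counted from the separated molecules, by 5.1 kcal/mol; both barriers are in electronic energy in the gas phase.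

Two continuum models for each of two solvents remain. First, at B3LYP-D3(BJ)/def2-SVP, in electronic energy, a conductor-like polarizable continuum model of acetonitrile in place of the gas phase raises the barrier, counted from the separated molecules, by 1.7 kcal/mol. Second, at B3LYP-D3(BJ)/def2-SVP, in electronic energy, the SMD (solvation model based on density) continuum model of acetonitrile in place of the gas phase raises the barrier, counted from the separated molecules, by 1.2 kcal/mol. Third, at B3LYP-D3(BJ)/def2-SVP, in electronic energy, a conductor-like polarizable continuum model of toluene in place of the gas phase moves the barrier, counted from the separated molecules, by 1.0 kcal/mol: the two values count as about the same. Fourth, at B3LYP-D3(BJ)/def2-SVP, in electronic energy, the SMD (solvation model based on density) continuum model of toluene in place of the gas phase moves the barrier, counted from the separated molecules, by 0.6 kcal/mol: the two values count as about the same.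

The step leads on to its product. The step has a reaction energy of -59.6 kcal/mol at B3LYP-D3(BJ)/def2-SVP in the gas phase, in electronic energy, between the minima at the two ends of the path. The path shows a reaction energy of -62.9 kcal/mol at ωB97M-V/def2-TZVP//B3LYP-D3(BJ)/def2-SVP in the gas phase, in electronic energy, between the minima at the two ends of the path. The calculation finds a reaction energy of -70.2 kcal/mol at ωB97M-V/def2-TZVP//B3LYP-D3(BJ)/def2-SVP in the gas phase, in electronic energy, between the separate, relaxed molecules of the two sides. The blind forecast of -56.0 kcal/mol for the reaction energy in electronic energy between the separate, relaxed molecules of the two sides at ωB97M-V/def2-TZVP//B3LYP-D3(BJ)/def2-SVP in the gas phase came out 14.2 kcal/mol too high.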